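`C[Se@@:9]([CH2:5][CH:8]=[CH2:6])=[O:7]`

Reading the drawing: Se9 carries a methyl group, O7 on a double bond, and an allyl chain through its methylene carbon C5, with C8 bearing one hydrogen next along and C6 as the terminal alkene carbon: `C[Se@@:9]([CH2:5][CH:8]=[CH2:6])=[O:7]>>C[Se:9][O:7][CH2:6][CH:8]=[CH2:5]`. As drawn, from left to right, this step is a [2,3]-sigmatropic rearrangement of an allylic sulfoxide or selenoxide (the Mislow-Evans type). The reactant is an allyl methyl selenoxide, drawn with a defined configuration at Se9. The product has O7 between Se9 and C6, with no stereo mark at selenium, and C5 is now the terminal alkene carbon. C6-O7 forms and C5-Se9 breaks. Within the chain, C6-C8 drops to a single bond and C8-C5 rises to a double bond, while Se9-O7 drops to a single bond. At the saddle point, the reacting atoms Se9, O7, C6, C8 and C5 form a ring of five atoms. Every barrier is taken from the reactant at its lowest located minimum; nothing was optimised in a solvent model: the gas-phase geometries are kept, and the energy in such a model is computed on them as they are; every barrier here is an electronic energy at B3LYP-D3(BJ)/def2-SVP. For this step a barrier of 9.2 kcal/mol in the gas phase stands beside one of 12.5 kcal/mol in a conductor-like polarizable continuum model of acetonitrile: the change of medium shifts the barrier by +3.3 kcal/mol. In the class as counted, 157 steps, the barrier shifts by a median of +2.8 kcal/mol, in eight of ten steps by +1.9 kcal/mol to +3.4 kcal/mol; this step, itself counted, lies within that span. Should a further step of the class come up, its barrier in the gas phase plus 2.8 kcal/mol stands for the one in the conductor-like model of acetonitrile, plus or minus 0.9 kcal/mol, the span's greatest distance from the median; that margin is on the change of medium alone. With this step's own numbers the rule reads 9.2 kcal/mol plus 2.8 kcal/mol, or 12.0 kcal/mol, and the calculation in the conductor-like model of acetonitrile has 12.5 kcal/mol, so that 0.5 kcal/mol lies between the two, inside the margin; the barrier in the gas phase, left as it is, lies 3.3 kcal/mol from the value computed in the conductor-like model of acetonitrile. This step's gas-phase barrier is better taken from ωB97M-V/def2-TZVP, which on the same geometries gives 17.5 kcal/mol.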